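The bonds to be made and broken can be read from the labels of this reaction: `FC(F)(F)[C:7]1=[C:8](c2ccccc2)[CH2:9][C:5](=[O:6])[CH2:1]1>>[O+:6]#[C-:5].FC(F)(F)[C:7]([C:8](c1ccccc1)=[CH2:9])=[CH2:1]`.

As drawn, from left to right, this step is a cheletropic loss of carbon monoxide from a cyclic ketone to a diene.

The reactant is a five-membered ring of C1, C5, C9, C8 and C7. C5 is the ketone carbon, double-bonded to O6. Its two ring neighbours, C1 and C9, are methylene carbons, each carrying two hydrogens. The remaining two ring atoms, C7 and C8, share the only carbon-carbon double bond of the ring. C7 bears the trifluoromethyl group and is bonded to C1. C8 bears the phenyl group and is bonded to C9.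

Two bonds break: C9-C5 and C1-C5. Both are single bonds to the ketone carbon, and once they are gone, C5 has O6 as its only partner. The pair leaves as carbon monoxide. C5-O6 rises from the double bond of the ketone to a triple bond, drawn with a formal positive charge on O6 and a formal negative charge on C5.

The four carbons left behind form the chain C1, C7, C8, C9, and each keeps its neighbours in that chain. No new link between atoms forms in this step. The changes along the chain are changes of bond order: C7-C1 rises to a double bond, C9-C8 rises to a double bond, and C8-C7 drops to a single bond. In the diene, `[CH2:9]=[C:8]([C:7](=[CH2:1])C(F)(F)F)c1ccccc1`, the two new double bonds end in the methylene carbons C1 and C9, while C7 bears the trifluoromethyl group and C8 the phenyl group.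

Counted from the reactant at its lowest located minimum; in this class one molecule passes through the saddle point; all at B3LYP-D3(BJ)/def2-SVP, geometries and harmonic frequencies too, as an ideal gas at 298.15 K and 1 atm. From electronic to Gibbs free energy a barrier adds three changes: zero-point energy, thermal enthalpy, and entropy times minus the temperature. 55.6 kcal/mol in electronic energy, 52.7 kcal/mol in free energy: a correction of -2.9 kcal/mol. One molecule keeps its translation and nearly all its rotation: the entropy term alone comes to -0.8 kcal/mol. 383 reactions of the class are counted: their median correction is -3.0 kcal/mol, and four of five run from -3.6 kcal/mol to -2.4 kcal/mol; here it lies inside that range. A margin of 0.6 kcal/mol around the electronic barrier less 3.0 kcal/mol took in at least four in five of these reactions: keep it for a further reaction. Here: 55.6 kcal/mol less 3.0 kcal/mol leaves 52.6 kcal/mol, against 52.7 kcal/mol computed: 0.1 kcal/mol apart, inside the margin.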